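The step as drawn is `ON[C:8](C[CH2:4][CH2:1][NH2:5])=[O:6]>>ON[C:8]1([OH:6])C[CH2:4]1.[NH:5]=[CH2:1]`, and its reactant, `[NH2:5][CH2:1][CH2:4]C[C:8](=[O:6])NO`, is one open chain with a functional group at each end. At one end, C8 is the carbonyl carbon of a hydroxamic acid: it bears the carbonyl oxygen O6, the nitrogen of a hydroxyamino group and an unlabelled methylene carbon. At the other end, N5 is the nitrogen of a primary amine, carrying H5 and bonded to the methylene carbon C1. C4, also a methylene carbon, lies between C1 and the unlabelled methylene carbon. Sorted by what happens to the bonds, this step stands with steps that start from one molecule, from a public data set, recomputed alike, in which likewise a carbon-carbon bond forms, a hydrogen-oxygen bond forms, a carbon-carbon bond breaks, a hydrogen-nitrogen bond breaks, a carbon-nitrogen single bond becomes a double bond and a carbon-oxygen double bond becomes a single bond. Membership goes by the changing bonds and by which of them share an atom, not by what else the molecule bears; the largest member has 10 non-hydrogen atoms. Here C1-C4 breaks, which parts the chain between its two labelled methylene carbons. N5-H5 breaks and O6-H5 forms, placing H5 on the carbonyl oxygen. C4-C8 forms, and C8-O6 drops to a single bond. C1-N5 rises to a double bond. At the saddle point the reacting atoms C4, C8, O6, H5, N5 and C1 form a ring of six atoms. One molecule gives two: `ON[C:8]1([OH:6])C[CH2:4]1`, whose new feature is a three-membered carbon ring of C8, C4 and the unlabelled methylene carbon, with a hydroxyl group on C8 beside the hydroxyamino group; and `C=N`, methanimine. Both barriers are electronic energies in the gas phase, counted from the minimum at the reactant end of the path, on geometries from B3LYP-D3(BJ)/def2-SVP. This step's barrier is 81.3 kcal/mol at B3LYP-D3(BJ)/def2-SVP and 84.2 kcal/mol at ωB97M-V/def2-TZVP: it moves by +2.9 kcal/mol. That move has a median of +4.8 kcal/mol in its class (60 steps computed alike) and runs from +2.3 kcal/mol to +8.0 kcal/mol in eight of ten: this step lies inside that span. What carries over to a next step computed alike is the barrier at B3LYP-D3(BJ)/def2-SVP plus the class's median, with an allowance of 3.2 kcal/mol, as an estimate of the barrier at ωB97M-V/def2-TZVP: eight of ten or more of the counted steps lay inside. This step's own barriers, 81.3 kcal/mol at B3LYP-D3(BJ)/def2-SVP and 84.2 kcal/mol at ωB97M-V/def2-TZVP, differ by 2.9 kcal/mol; once the median is added the distance is 1.9 kcal/mol (the sum: 86.1 kcal/mol): within the allowance. This step is one of the 60 steps counted.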